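A: The step as drawn is `C[N+:7](=[CH2:1])[C-:6](c1ccco1)/[CH:9]=[C:2](/C)[CH3:5]>>C[N:7]([CH3:1])/[C:6](c1ccco1)=[CH:9]\[C:2](C)=[CH2:5]`. On the left, N7 carries a formal positive charge and three groups: a methyl group, the methylene carbon C1 and C6. C6 carries a formal negative charge and bears a furan ring and C9. C9 is joined to C2, which holds two methyl groups, and C5 is one of them.

B: And on the right?

A: C1 is now a methyl group on a neutral N7, and C5 is a methylene end on C2. The formal charges are gone.

B: Which bonds must change?

A: H5-C5 breaks and H5-C1 forms. In the same step, N7-C1 drops to a single bond and C2-C9 drops to a single bond, while C5-C2 rises to a double bond and C9-C6 rises to a double bond.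

A: As drawn, from left to right, this step is a [1,6] shift of hydrogen from a methyl group, cis to the dipole on the far carbon of the vinyl group, to the methylene end of a vinyl azomethine ylide, giving an N-methyl-1-aminodiene.

B: Where do the geometries come from?

A: The saddle point and the minima on both sides were optimised at B3LYP-D3(BJ)/def2-SVP. Every other level is a single point on those geometries.

B: How high is the barrier, then, and how far does the number differ from level to level?

A: For the energies, here the level is B3LYP-D3(BJ)/def2-SVP in the gas phase, energies are told in electronic energy and a barrier is measured from the reactant at its lowest located minimum, save where something else is named. Take the shifts in turn.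

B: What does the first single point do to the barrier?

A: With B3LYP-D3(BJ)/def2-SVP as the reference, B3LYP/6-31G(d)//B3LYP-D3(BJ)/def2-SVP moves the barrier, counted from the reactant at its lowest located minimum, by no more than 0.5 kcal/mol, in electronic energy in the gas phase: the two values count as about the same.

B: Which level comes next?

A: Keep that basis set and change the functional: with B3LYP-D3(BJ)/def2-SVP as the reference, M06-2X/6-31G(d)//B3LYP-D3(BJ)/def2-SVP moves the barrier, counted from the reactant at its lowest located minimum, by no more than 1.0 kcal/mol, in electronic energy in the gas phase: the two values count as about the same. Now keep that functional and change the basis set: with B3LYP-D3(BJ)/def2-SVP as the reference, M06-2X/def2-TZVP//B3LYP-D3(BJ)/def2-SVP gives a barrier, counted from the reactant at its lowest located minimum, that is 3.1 kcal/mol higher, in electronic energy in the gas phase.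

B: And the two remaining levels?

A: With B3LYP-D3(BJ)/def2-SVP as the reference, PBE0-D3(BJ)/def2-SVP//B3LYP-D3(BJ)/def2-SVP gives a barrier, counted from the reactant at its lowest located minimum, that is 1.8 kcal/mol lower, in electronic energy in the gas phase. Then, with B3LYP-D3(BJ)/def2-SVP as the reference, ωB97X-D/def2-TZVP//B3LYP-D3(BJ)/def2-SVP gives a barrier, counted from the reactant at its lowest located minimum, that is 1.8 kcal/mol higher, in electronic energy in the gas phase.

B: What are the barriers themselves, in the same order?

A: The barrier in electronic energy above the reactant at its lowest located minimum in the gas phase, always with the saddle point and the minima on both sides as optimised at B3LYP-D3(BJ)/def2-SVP, comes to 7.3 kcal/mol at B3LYP-D3(BJ)/def2-SVP, 7.8 kcal/mol at B3LYP/6-31G(d), 8.3 kcal/mol at M06-2X/6-31G(d), 10.4 kcal/mol at M06-2X/def2-TZVP, 5.5 kcal/mol at PBE0-D3(BJ)/def2-SVP and 9.1 kcal/mol at ωB97X-D/def2-TZVP.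

B: Now the reaction energies, level by level. What does the geometry's own level give for the step as drawn?

A: The step carries a reaction energy that comes to -16.9 kcal/mol between the reactant and the product, each at its lowest located minimum, in electronic energy at B3LYP-D3(BJ)/def2-SVP in the gas phase. The first single point brings a reaction energy that comes to -18.2 kcal/mol between the reactant and the product, each at its lowest located minimum, in electronic energy at B3LYP/6-31G(d)//B3LYP-D3(BJ)/def2-SVP in the gas phase. Next comes a reaction energy that comes to -20.9 kcal/mol between the reactant and the product, each at its lowest located minimum, in electronic energy at M06-2X/6-31G(d)//B3LYP-D3(BJ)/def2-SVP in the gas phase.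

B: And the remaining three?

A: The first of them brings a reaction energy that comes to -19.5 kcal/mol between the reactant and the product, each at its lowest located minimum, in electronic energy at M06-2X/def2-TZVP//B3LYP-D3(BJ)/def2-SVP in the gas phase. Then stands a reaction energy that comes to -17.2 kcal/mol between the reactant and the product, each at its lowest located minimum, in electronic energy at PBE0-D3(BJ)/def2-SVP//B3LYP-D3(BJ)/def2-SVP in the gas phase. The series closes with a reaction energy that comes to -20.4 kcal/mol between the reactant and the product, each at its lowest located minimum, in electronic energy at ωB97X-D/def2-TZVP//B3LYP-D3(BJ)/def2-SVP in the gas phase.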